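`O=[C:2]1[C@@H:6]2[CH:7]=[CH:3][C@:11](C(F)(F)F)([O:1]1)[CH:5]=[C:10]2CO`

Start with the bonds, all of you. Two have to break, C6-C2 and C11-O1, and none is drawn as made. Here is the reaction as drawn: `O=[C:2]1[C@@H:6]2[CH:7]=[CH:3][C@:11](C(F)(F)F)([O:1]1)[CH:5]=[C:10]2CO>>O=[C:2]=[O:1].OC[c:10]1[cH:6][cH:7][cH:3][c:11](C(F)(F)F)[cH:5]1`. The step drawn here, read from left to right, is a retro-Diels-Alder loss of carbon dioxide from the bicyclic adduct of a 2-pyrone and an alkyne.

Now read the reactant with me, atom by atom. C2 is the carbonyl carbon: it carries its doubly bonded oxygen and is joined to C6 and to O1. O1 in turn is joined to C11, which bears the trifluoromethyl group. So C2 and O1 form a two-atom bridge between C6 and C11. A second bridge runs from C6 to C7, across a double bond to C3, and on to C11. The third runs from C6 to C10, which bears the hydroxymethyl group, across a double bond to C5, and on to C11.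

Now the other side of the arrow. Cut C6-C2 and C11-O1 and you can see where the atoms go. C2 and O1, with the carbonyl oxygen, leave as carbon dioxide, `O=[C:2]=[O:1]`, and O1-C2 rises to a double bond. The six carbons C6, C7, C3, C11, C5 and C10 remain as the ring of `OC[c:10]1[cH:6][cH:7][cH:3][c:11](C(F)(F)F)[cH:5]1`, with the trifluoromethyl group on C11 and the hydroxymethyl group on C10. Two matters are open, and we take them as we walk the path.

Two conventions for you, then. Energies are given in electronic energy at B3LYP-D3(BJ)/def2-SVP in the gas phase, unless something else is named, and a barrier is counted from the minimum at the reactant end of the path. The charges are IAO charges and the bond orders are of Wiberg's kind, in the IAO basis.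

Look at C6-C2 and C11-O1: 3% into the stretch of the path in which the bonds change, the electronic energy at B3LYP-D3(BJ)/def2-SVP in the gas phase stands at 5.3 kcal/mol above the minimum at the reactant end of the path; C6-C2 is 1.56 Å long (bond order 0.88), C11-O1 is 1.59 Å long (0.80).

Where does the transition state lie? The transition state comes at 35% of the stretch of the path in which the bonds change. The calculation finds a barrier in electronic energy above the minimum at the reactant end of the path at B3LYP-D3(BJ)/def2-SVP in the gas phase that comes to 14.7 kcal/mol. Beside it stands a barrier in electronic energy above the minimum at the reactant end of the path at ωB97M-V/def2-TZVP//B3LYP-D3(BJ)/def2-SVP in the gas phase that comes to 20.2 kcal/mol.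

And at that point, which of C11-O1 and C6-C2 has moved further? At the transition state, C11-O1 is further along than C6-C2. How far have the two breaking bonds come there? The two breaking bonds have made 39% of their change in bond order at the transition state, on average: by that measure (under 40% early, over 60% late) it is early; where it lies on the way, in per cent of the stretch, is another measure.

Do C6-C2 and C11-O1 change together or one after the other? Along the path C11-O1 changes before C6-C2. Where does each of them reach the middle of its change? C11-O1 reaches half of its change at 35% of the stretch of the path in which the bonds change, and C6-C2 reaches half of its change at 51% of that stretch. The path runs in one stage.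

Now read C6-C2 and C11-O1 once more: 95% into the stretch of the path in which the bonds change, the electronic energy at B3LYP-D3(BJ)/def2-SVP in the gas phase stands at 20.3 kcal/mol below the minimum at the reactant end of the path; C6-C2 is 2.37 Å long (bond order 0.09), C11-O1 is 2.31 Å long (0.03). At 95% of that stretch the path is not yet at its end: the energy there lies 35.8 kcal/mol above the minimum at the product end of the path. For the whole step the calculation gives a reaction energy of -56.1 kcal/mol in electronic energy between the minima at the two ends of the path at B3LYP-D3(BJ)/def2-SVP in the gas phase. This step's reaction energy is better taken from ωB97M-V/def2-TZVP, which on the same geometries gives -48.7 kcal/mol.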